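`[cH:5]1[cH:1][n:9][n:4][cH:3][n:10]1.O=C/[CH:2]=[CH:11]/C(F)(F)F`

Let us start at the whiteboard with what has to be made: two new bonds, C1-C2 and C3-C11, in the reaction `[cH:5]1[cH:1][n:9][n:4][cH:3][n:10]1.O=C/[CH:2]=[CH:11]/C(F)(F)F>>O=C[C@H:2]1[C@@H:1]2[CH:5]=[N:10][C@@H:3]([N:4]=[N:9]2)[C@@H:11]1C(F)(F)F`. The step drawn here, read from left to right, is a Diels-Alder reaction of an azine with an alkene. We read the drawing together. The azine is the six-membered ring that runs C5, C1, N9, N4, C3, N10 and back to C5, with nitrogen at N9, N4 and N10. The alkene is C2-C11, and it carries an aldehyde group on C2 and a trifluoromethyl group on C11.

Between C1 and C3 the ring offers two routes, one through N9 and N4, the other through C5 and N10. With C1-C2 and C3-C11 in place, a third route runs through C2 and C11, so the product is bicyclic, with three bridges of two atoms each between C1 and C3.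

What gets broken here is bond order alone. C2-C11 drops to a single bond. C1-N9, N4-C3, C5-C1 and C3-N10 each drop to a single bond in the drawn product. N9-N4 rises to a double bond, and C5-N10 rises to a double bond. In the product, C1, C2, C3 and C11 each carry four single bonds.

We need two conventions on the board. Read every energy as electronic energy at B3LYP-D3(BJ)/def2-SVP in the gas phase unless the sentence names something else, and every barrier as measured from the complex of the two partners. By bond order is meant the Wiberg bond order in the IAO basis, by charge the IAO charge.

Now we walk along the path from the azine and the alkene. The path has a single stage. We keep our eyes on C1-C2 and C3-C11, and the calculation finds that the point at 49% of the stretch of the path in which the bonds change has an electronic energy at B3LYP-D3(BJ)/def2-SVP in the gas phase of 23.5 kcal/mol above the complex of the two partners, with 2.23 Å for C1-C2 (bond order 0.29), 2.16 Å for C3-C11 (0.33).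

Where does the transition state lie? The transition state lies at 56% of the stretch of the path in which the bonds change.

How high does that saddle point stand? The path has a barrier of 24.0 kcal/mol at B3LYP-D3(BJ)/def2-SVP in the gas phase, in electronic energy, above the complex of the two partners. Beside it stands a barrier of 25.4 kcal/mol at ωB97M-V/def2-TZVP//B3LYP-D3(BJ)/def2-SVP in the gas phase, in electronic energy, above the complex of the two partners.

How much of the change in the two forming bonds is made at the transition state? The two forming bonds have made 43% of their change in bond order at the transition state, on average: by that measure (under 40% early, over 60% late) it is central; where it lies on the way, in per cent of the stretch, is another measure.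

Past the saddle point we look again at C1-C2 and C3-C11, and in the calculation the point at 95% of the stretch of the path in which the bonds change has an electronic energy at B3LYP-D3(BJ)/def2-SVP in the gas phase of 3.2 kcal/mol above the complex of the two partners, with 1.74 Å for C1-C2 (bond order 0.83), 1.66 Å for C3-C11 (0.87). The point at 95% of that stretch is not the path's end: its energy stands 7.8 kcal/mol above the minimum at the product end of the path. The step carries a -4.6 kcal/mol reaction energy at B3LYP-D3(BJ)/def2-SVP in the gas phase, in electronic energy, between the minima at the two ends of the path. For steps of this kind the more reliable ωB97M-V/def2-TZVP puts the reaction energy about 6 kcal/mol lower than B3LYP-D3(BJ)/def2-SVP does, which would make it about -11 kcal/mol for this step.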